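I have one step in front of me: `CC(=O)[N-:8][N+:4](C)=[CH2:7].COB(OC)[C:9]#[CH:2]>>COB(OC)[C:9]1=[CH:2][N:8](C(C)=O)[N:4](C)[CH2:7]1`. The forecaster thought that N8 would be the electron-rich end of the dipole. As drawn, from left to right, this step is a 1,3-dipolar cycloaddition of an azomethine imine to an alkyne. Partner A is `[CH2:7]=[N+:4](C)[N-:8]C(C)=O`, which bears N4, C7 and N8, and partner B is `[CH:2]#[C:9]B(OC)OC`, which bears C2 and C9.

I read the drawing before anything else. N8 carries the acetyl group and the formal negative charge. N4 carries the methyl group and the formal positive charge. C7 is the methylene end. C9 bears the boron and C2 bears a hydrogen. Two bonds form: C7-C9 and N8-C2. The product is drawn with a five-membered ring.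

Now I stay with the forecaster's line and take it one step at a time. It reasoned that the acetyl group would damp N8 only partly. The forecaster argued that the empty orbital on boron would draw density out of the triple bond. It expected C2 to be the more electrophilic carbon of the alkyne. It judged that C9 would be the better match for the soft methylene end C7. The forecaster concluded that N8-C2 should be the shorter contact at the transition state and that C7-C9 should be the longer one. It assumed that the acetyl group would lower the reactivity of the dipole and that boron would activate the alkyne. The forecaster concluded that those two effects would decide the barrier above the complex of the two partners. The forecaster pictured an early transition state with both forming bonds still long.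

I turn to the calculation, and I start with the geometry. The optimised transition state has C7-C9 at 2.40 Å at the transition state. The forecast of 2.40 Å for C7-C9 was exactly right, which counts as a hit. The other forming bond stands at N8-C2 at 2.10 Å. The forecast of 2.15 Å for N8-C2 was 0.05 Å too long, which counts as a hit. The closed ring has C7-C9 at 1.52 Å at the product end of the path and N8-C2 at 1.39 Å.

How far have the bonds come? The charges are IAO charges and the bond orders are of Wiberg's kind, in the IAO basis, at B3LYP-D3(BJ)/def2-SVP. The saddle point shows a C7-C9 bond order of 0.24 at the transition state and an N8-C2 bond order of 0.34. The two old bonds stand at a C7-N4 bond order of 1.48 and a C9-C2 bond order of 2.48. I convert the new ones into progress: C7-C9 has covered 24% of the way to its product bond order, and N8-C2 has covered 30% of the way to its product bond order. The two forming bonds have made 27% of their change in bond order on average. The blind forecast that the transition state would be early holds: this is an early transition state. Along the path the bonds change in one stage.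

Next I follow the electrons. On N8 I find -0.41 e on N8 at the reactant end of the path and -0.28 e on N8 at the transition state. Partner A has given up 0.11 e of charge at the transition state, and partner B has taken up 0.11 e of charge at the transition state. I check the frontier orbitals as well: the gap from the HOMO of partner B to the LUMO of partner A at B3LYP-D3(BJ)/def2-SVP, 5.9 eV, is larger than the gap from the HOMO of partner A to the LUMO of partner B at B3LYP-D3(BJ)/def2-SVP, 5.6 eV.

Now the energy. Energies are given in electronic energy at ωB97X-D/def2-TZVP//B3LYP-D3(BJ)/def2-SVP in the gas phase and a barrier is counted from the complex of the two partners, unless something else is named. The whole path comes with a reaction energy that comes to -55.9 kcal/mol between the minima at the two ends of the path, in electronic energy at ωB97X-D/def2-TZVP//B3LYP-D3(BJ)/def2-SVP in the gas phase. I split the climb into its parts: the 12.2 kcal/mol of electronic energy to distort partner A, the 6.3 kcal/mol of electronic energy to distort partner B and the electronic interaction energy of -14.5 kcal/mol between them add up to the barrier of 4.0 kcal/mol in electronic energy above the separated molecules at B3LYP-D3(BJ)/def2-SVP in the gas phase. The last number I want is a 13.1 kcal/mol barrier above the complex of the two partners, in electronic energy at ωB97X-D/def2-TZVP//B3LYP-D3(BJ)/def2-SVP in the gas phase. The blind forecast of 14.0 kcal/mol for the barrier in electronic energy above the complex of the two partners at ωB97X-D/def2-TZVP//B3LYP-D3(BJ)/def2-SVP in the gas phase was 0.9 kcal/mol too high, which counts as a hit.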